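`N#C[C@H:2]([CH2:7]C(F)(F)F)[O:8][CH:4]=[O:1]`

Take six atoms and walk round them: H7, C7, C2, O8, C4, O1, and back to H7. At the transition state these reacting atoms form a ring of six, so keep that circuit in mind as you read the reaction as drawn: `N#C[C@H:2]([CH2:7]C(F)(F)F)[O:8][CH:4]=[O:1]>>N#C/[CH:2]=[CH:7]\C(F)(F)F.[O:8]=[CH:4][OH:1]`

As drawn, from left to right, this step is an ester pyrolysis (syn elimination of an acid from a carboxylic or carbonic ester).

What can you read off the structures? In `N#C[C@H:2]([CH2:7]C(F)(F)F)[O:8][CH:4]=[O:1]`, C2 carries the cyano group and O8. Its neighbour C7 carries the trifluoromethyl group and H7. O8 links C2 to C4, and C4 is double-bonded to O1.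

Which bonds have to change? Two bonds break: H7-C7 and C2-O8. One bond forms: H7-O1. Now go round the rest of the ring. C7-C2 rises to a double bond, and that gives you `N#C/[CH:2]=[CH:7]\C(F)(F)F`. O8-C4 rises to a double bond and C4-O1 drops to a single bond, and with the former H7 now on O1, that gives you `O=CO`.

So you know what has to happen, and the questions begin. How high is the saddle point on the way there? Does one saddle point carry one number, or several? And where does the step end up?

From here on, unless something else is named, barriers are counted from the reactant at its lowest located minimum and given in electronic energy, in the gas phase, at ωB97M-V/def2-TZVP//B3LYP-D3(BJ)/def2-SVP. This saddle point has a barrier of 52.8 kcal/mol at ωB97M-V/def2-TZVP//B3LYP-D3(BJ)/def2-SVP in the gas phase, in electronic energy, above the reactant at its lowest located minimum.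

Is that the only number you can quote for it? Hold the structures still and change the level of theory alone. What do you get? On the geometries optimised at B3LYP-D3(BJ)/def2-SVP, the saddle point's and those of the minima on both sides, the barrier in electronic energy above the reactant at its lowest located minimum in the gas phase comes to 47.6 kcal/mol at B3LYP-D3(BJ)/def2-SVP, 50.2 kcal/mol at B3LYP-D3(BJ)/6-31G(d), 47.7 kcal/mol at B3LYP-D3(BJ)/def2-TZVP, 52.6 kcal/mol at ωB97X-D/6-311+G(d,p) and 52.8 kcal/mol at ωB97M-V/def2-TZVP.

How far does each value sit from the level that supplied the geometries? Take them one at a time. With B3LYP-D3(BJ)/def2-SVP as the reference, B3LYP-D3(BJ)/6-31G(d)//B3LYP-D3(BJ)/def2-SVP gives a barrier, counted from the reactant at its lowest located minimum, that is 2.6 kcal/mol higher, in electronic energy in the gas phase. Next, with B3LYP-D3(BJ)/def2-SVP as the reference, B3LYP-D3(BJ)/def2-TZVP//B3LYP-D3(BJ)/def2-SVP moves the barrier, counted from the reactant at its lowest located minimum, by no more than 0.1 kcal/mol, in electronic energy in the gas phase: the two values count as about the same. Then, with B3LYP-D3(BJ)/def2-SVP as the reference, ωB97X-D/6-311+G(d,p)//B3LYP-D3(BJ)/def2-SVP gives a barrier, counted from the reactant at its lowest located minimum, that is 5.0 kcal/mol higher, in electronic energy in the gas phase.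

Now leave the saddle point behind. Where does the step lead?

The step has a 10.3 kcal/mol reaction energy at B3LYP-D3(BJ)/def2-SVP in the gas phase, in electronic energy, between the minima at the two ends of the path. It also has an 11.4 kcal/mol reaction energy at ωB97M-V/def2-TZVP//B3LYP-D3(BJ)/def2-SVP in the gas phase, in electronic energy, between the minima at the two ends of the path.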